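Given `C/C=[N+:3](/N)[C:1](=[CH2:7])[CH2-:9]>>[CH2:7]=[C:1]=[CH2:9].C/C=[N:3]/N`, which bonds have to be made and broken, and how high is the barrier of this step?

N3-C1 has to break, and C1-C9 rises to a double bond. The class of this step gathers steps that start from one molecule, drawn from a public data set and recomputed at one level, in each of which, as here, a carbon-nitrogen bond breaks and a carbon-carbon single bond becomes a double bond. The sorting looks at the changing bonds and at which of them share an atom, at nothing beyond in the molecule; the members hold up to 10 non-hydrogen atoms.

Start with the reactant, `[CH2:7]=[C:1]([CH2-:9])/[N+:3](N)=C\C`: it is one neutral molecule that carries two formal charges. N3 holds the positive charge and has three neighbours. A double bond ties it to a carbon bearing a methyl group and one hydrogen, a single bond ties it to an amino group, and the third bond is N3-C1. C1 is a carbon with three neighbours: N3, the methylene carbon C7, joined by a double bond, and the methylene carbon C9, joined by a single bond. C9 holds the negative charge, two bonds away from N3 through C1. The step joins no pair of atoms that stood apart in the reactant; the cleavage at C1 splits the molecule into two neutral products. One is allene, `[CH2:7]=[C:1]=[CH2:9]`, in which C1 bears two double bonds, to C7 and to C9, and C9 has no formal charge. The other is the hydrazone `C/C=[N:3]/N`, in which N3 is neutral, with two neighbours.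

One level throughout, B3LYP-D3(BJ)/def2-SVP, geometries and harmonic frequencies included; 298.15 K, an ideal gas at 1 atm; in this class one molecule passes through the saddle point; each barrier is taken from the minimum at the reactant end of the path. A Gibbs free energy of activation adds to the electronic barrier the changes in zero-point energy, thermal enthalpy and, times minus the temperature, entropy. In free energy the barrier of this step reads 1.9 kcal/mol, in electronic energy 3.4 kcal/mol: they differ by the correction, -1.5 kcal/mol. A lone molecule gives up neither its translation nor much of its rotation on the way up, so the entropy term stays small: -0.3 kcal/mol. Over 74 counted steps of the class: a median correction of -1.0 kcal/mol, -1.6 kcal/mol to -0.5 kcal/mol for four in five; this step's correction lies inside that range. The rule to carry over: electronic barrier less 1.0 kcal/mol gives the barrier in free energy, within 0.6 kcal/mol for at least four in five counted steps. On this step the rule predicts 2.4 kcal/mol, the calculation finds 1.9 kcal/mol, 0.5 kcal/mol away, inside the margin.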